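A forecaster working from the structures alone could see the atoms, the bonds that change, the level, the medium and what was asked, while every number of the calculation stayed hidden: no energy, no length and no bond order was in view. The reaction as drawn is `COC(=O)c1ccc(/[CH:7]=[S+:1]/[O-:6])cc1.CC(=O)[C:2]#[CH:9]>>COC(=O)c1ccc([C@@H:7]2[S:1][O:6][CH:9]=[C:2]2C(C)=O)cc1`. The step drawn here, read from left to right, is a 1,3-dipolar cycloaddition of a sulfine (a thiocarbonyl oxide) to an alkyne. Partner A is `COC(=O)c1ccc(/[CH:7]=[S+:1]/[O-:6])cc1`, which bears S1, O6 and C7, and partner B is `[CH:9]#[C:2]C(C)=O`, which bears C2 and C9.

The structures can be read directly. In partner A, C7 carries one hydrogen and an aryl ring, and that ring bears a methyl ester group. C7 is joined to S1 and S1 to O6, with a formal positive charge drawn on S1 and a formal negative charge on O6. In partner B, C2 and C9 are the two ends of a triple bond: C9 carries a hydrogen and C2 carries an acetyl group. In the product, two bonds have formed, C7-C2 and O6-C9, and a ring of five atoms has closed: C7, S1, O6, C9 and C2. The link between C2 and C9 is drawn there as a double bond, and C7, S1 and O6 are joined by single bonds.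

The forecaster reasoned that the acetyl group would pull electron density away from C9 and make it the electrophilic end of the triple bond. C2 was expected to be the nucleophilic end of that acceptor. The forecaster reasoned that O6 would carry most of the negative charge and would be the nucleophilic end of partner A. C7 was expected to be the softer, delocalised end. Pairing O6 with C9 should give the connectivity drawn. The forecaster reasoned that O6-C9 would measure the shorter distance at the transition state and that C7-C2 would stay noticeably longer. Because the aryl ester should also withdraw density, both partners were expected to be somewhat electron-poor. Such a pair should face a raised barrier relative to a well-matched one. The linear carbons of the alkyne would have to bend considerably, and that should make the addition reluctant. The transition state was expected to be central in character.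

The calculation starts from the separate partners and their frontier orbitals. Partner A has the HOMO of partner A at -6.5 eV at B3LYP-D3(BJ)/def2-SVP and the LUMO of partner A at -3.0 eV at B3LYP-D3(BJ)/def2-SVP. Partner B, for its part, has the HOMO of partner B at -7.4 eV at B3LYP-D3(BJ)/def2-SVP and the LUMO of partner B at -1.8 eV at B3LYP-D3(BJ)/def2-SVP. Pairing the orbitals across the two partners, the gap from the HOMO of partner B to the LUMO of partner A at B3LYP-D3(BJ)/def2-SVP, 4.4 eV, is smaller than the gap from the HOMO of partner A to the LUMO of partner B at B3LYP-D3(BJ)/def2-SVP, 4.7 eV.

Now the path itself. The path runs in one stage. At its saddle point the reacting atoms form a ring of five atoms, and the structure there has a single imaginary frequency of 433i cm-1. What follows is electronic energy at ωB97M-V/def2-TZVP on geometries from B3LYP-D3(BJ)/def2-SVP in the gas phase wherever nothing else is named, with each barrier counted from the complex of the two partners. How high is the step? The calculation arrives at a barrier of 20.6 kcal/mol in electronic energy above the complex of the two partners at ωB97M-V/def2-TZVP//B3LYP-D3(BJ)/def2-SVP in the gas phase. The blind forecast of 18.0 kcal/mol for the barrier in electronic energy above the complex of the two partners at ωB97M-V/def2-TZVP//B3LYP-D3(BJ)/def2-SVP in the gas phase came out 2.6 kcal/mol too low. Beyond the saddle point stands the closed ring, with a reaction energy in electronic energy between the minima at the two ends of the path at ωB97M-V/def2-TZVP//B3LYP-D3(BJ)/def2-SVP in the gas phase that comes to -52.4 kcal/mol.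

Next come the distances. The path ends in the ring with C7-C2 measuring 1.52 Å at the product end of the path and O6-C9 measuring 1.34 Å. Turning to the saddle point, the optimised structure has C7-C2 measuring 2.48 Å at the transition state. The forecast of 2.32 Å for C7-C2 came out 0.16 Å too short. The carbon-oxygen contact in that structure shows O6-C9 measuring 1.88 Å. The forecast of 2.08 Å for O6-C9 came out 0.20 Å too long. The motion across the saddle point involves both contacts: C7-C2 makes up 22% of the stretching of the two forming bonds in the imaginary mode, and O6-C9 makes up 78% of the stretching of the two forming bonds in the imaginary mode.

Which atoms carry what charge along the way? By bond order is meant the Wiberg bond order in the IAO basis, by charge the IAO charge, at B3LYP-D3(BJ)/def2-SVP. On partner A, the oxygen end has a charge of -0.76 e on O6 at the reactant end of the path and a charge of -0.63 e on O6 at the transition state. The carbon end of that partner has a charge of -0.36 e on C7 at the reactant end of the path and a charge of -0.26 e on C7 at the transition state. On partner B, the terminal carbon has a charge of -0.14 e on C9 at the reactant end of the path and a charge of -0.07 e on C9 at the transition state, and the acetyl-bearing carbon has a charge of -0.10 e on C2 at the reactant end of the path and a charge of -0.14 e on C2 at the transition state. Between the partners, partner A has given up 0.09 e of charge at the transition state, and partner B has taken up 0.09 e of charge at the transition state.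

How far have the bonds come? The three bonds of the ring already present in the partners stand at a bond order of 1.35 for C7-S1 at the transition state, a bond order of 2.37 for C2-C9 and a bond order of 1.09 for S1-O6. For the two new contacts, the bond order of O6-C9 at the transition state, 0.44, is larger than that of C7-C2, 0.21. Expressed as progress, C7-C2 has made 21% of its change in bond order at the transition state, and O6-C9 has made 37% of its change in bond order. On average the two forming bonds stand at 29% of their change in bond order. The blind forecast that the transition state would be central does not hold: this is an early transition state.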